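What does this lactone do when it gives up carbon dioxide, and how high is the barrier of that step?

Let us read the groups on the reacting atoms straight off the drawing: `C/C(c1cccnc1)=[C:1]1\[CH2:5][C:3](=O)[O:6]1>>CC(c1cccnc1)=[C:1]=[CH2:5].O=[C:3]=[O:6]`. As drawn, from left to right, this step is a loss of carbon dioxide from a 4-alkylidene beta-lactone to an allene.

The reactant holds a four-membered ring with one oxygen in it. C1 is the ring carbon joined to O6 and C5, and outside the ring it carries a double bond to a carbon that bears a methyl group and a pyridine ring. C5 is a methylene group between C1 and C3. C3 is the carbonyl carbon: it bears an oxygen by a double bond outside the ring and is joined to O6 by a single bond.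

Two bonds break in this step, C5-C3 and O6-C1, and the ring splits into two molecules. C5-C1 rises to a double bond, and C1 now bears two double bonds, as the centre of the allene, with C5 as its methylene end. C3-O6 rises to a double bond, and C3 now bears two double bonds to oxygen, in carbon dioxide.

The two barriers told here count from the reactant at its lowest located minimum; in this class one molecule passes through the saddle point; all at B3LYP-D3(BJ)/def2-SVP, geometries and harmonic frequencies too, as an ideal gas at 298.15 K and 1 atm. To reach a free energy of activation the electronic barrier is corrected for zero-point energy, for thermal enthalpy and, through minus the temperature times its change, for entropy. This step has an electronic barrier of 48.7 kcal/mol; in free energy it stands at 44.4 kcal/mol: a correction of -4.3 kcal/mol. Taken alone the entropy term amounts to -1.7 kcal/mol; with one molecule, translation is kept and rotation nearly so, and what changes is vibration. 60 of this class's steps give a median correction of -3.9 kcal/mol; their middle four fifths span -4.5 kcal/mol to -3.1 kcal/mol; the step told here lies inside that range. A margin of 0.8 kcal/mol around the electronic barrier less 3.9 kcal/mol took in at least four in five of these steps: keep it for a further step. 48.7 kcal/mol less 3.9 kcal/mol leaves 44.8 kcal/mol; computed: 44.4 kcal/mol; the gap, 0.4 kcal/mol, lies inside the margin.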